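`C[CH:7]=[N+:6]=[N-:2].C[C:5]([N+](=O)[O-])=[CH2:8]`

Notes to self on the diazo plus nitroalkene step.

The ring to keep in view is the ring of five reacting atoms at the saddle point: C7, N6, N2, C8 and C5. The reaction as drawn is `C[CH:7]=[N+:6]=[N-:2].C[C:5]([N+](=O)[O-])=[CH2:8]>>C[C@H:7]1[N:6]=[N:2][CH2:8][C@@:5]1(C)[N+](=O)[O-]`.

Start on the left of the arrow. C7 carries a methyl group and one hydrogen and is double-bonded to N6. N6 bears the formal plus charge, and N2, the end of the chain, bears the formal minus charge. So this three-atom unit has two ends, C7 and N2, with N6 in the middle.

Now the right-hand partner. C5 carries a methyl group and the nitro group, and C8 is the methylene end, joined to C5 by the double bond. This two-atom unit has two ends as well, C5 and C8.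

Next, read the labels in the product. C7 is bonded to C5 there, and N2 is bonded to C8. So C7-C5 forms and N2-C8 forms: two new bonds, in the same step. Nothing leaves: every atom of both partners stands in the single product. C7-N6 drops to a single bond, and C5-C8 drops to a single bond. N6-N2 is drawn double on both sides of the arrow, and the formal charges on N6 and N2 are gone from the product.

The product ring, as drawn, has five members and runs C7, N6, N2, C8, C5 and back to C7. The carbon with the nitro group is bonded to C7, and the methylene carbon C8 is bonded to N2. C7 is a stereocentre in the product, with methyl, hydrogen, N6 and C5 on it. C5 is one too, with methyl, the nitro group, C7 and C8 on it. The nitro group stays on C5 on both sides of the arrow, and none of its bonds change as drawn.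

No structure was relaxed in a solvent: each number there rests on single points at the gas-phase geometries and is set against the gas phase; energies are electronic, at B3LYP-D3(BJ)/def2-SVP, the barrier counted from the complex of the two partners; 0.5 kcal/mol or less counts as about the same. The calculation finds a barrier of 13.0 kcal/mol in the gas phase for this step. Acetonitrile lowers the barrier by 1.1 kcal/mol in the conductor-like model and lowers it by 1.1 kcal/mol in SMD. Toluene lowers the barrier by 0.5 kcal/mol in the conductor-like model and lowers it by 0.3 kcal/mol in SMD: both count as about the same as in the gas phase. Acetonitrile leaves the barrier 0.6 kcal/mol below where toluene leaves it, both in the conductor-like model. Charges are IAO charges. The labelled atoms are C7, N6 and N2 of the diazo unit and C5 and C8 of the alkene unit: C7-C5 and N2-C8 are the new bonds, C7-N6 and C5-C8 each drop to a single bond, and N6-N2 is the bond drawn double on both sides. At the transition state the labelled atoms bear 0.31 e less charge, signs aside, than at the reactant end of the path. Take 100 steps computed alike whose labelled atoms bear over 0.10 e less charge, signs aside, at the transition state: acetonitrile in the conductor-like model lowers the barrier in 31 of them, leaves it about the same in 36 and raises it in 33; this step is among the 31 with the lower barrier; in SMD acetonitrile lowers this step's barrier.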